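The bonds to make in `[CH:7]#[N+:9][CH2-:4].C[C:3]([N+](=O)[O-])=[CH2:6]>>C[C@:3]1([N+](=O)[O-])[CH2:4][N:9]=[CH:7][CH2:6]1` are C7-C6 and C4-C3, and no link between two atoms is lost outright. The step drawn here, read from left to right, is a 1,3-dipolar cycloaddition of a nitrile ylide to an alkene. The nitrile ylide, `[CH:7]#[N+:9][CH2-:4]`, is a chain of three heavy atoms: C7 carries one hydrogen and a triple bond to N9, N9 bears the formal positive charge, and C4 is a methylene end with the formal negative charge. The alkene, `[CH2:6]=[C:3](C)[N+](=O)[O-]`, has a methylene end at C6 and carries a methyl group and a nitro group at C3. C6-C3 drops to a single bond on the product side. The product, `C[C@@:3]1([N+](=O)[O-])[CH2:6][CH:7]=[N:9][CH2:4]1`, is a five-membered cyclic imine whose ring is made up of C3, C4, N9, C7 and C6. C7 and N9 share a double bond there, and the formal charges of the ylide are gone. C3 is a stereocentre, drawn as one enantiomer, with bonds to C4, C6, the methyl group and the nitro group. The energies are electronic, in the gas phase; a reaction energy is the difference between the separate, relaxed molecules of the two sides; the geometries come from B3LYP-D3(BJ)/def2-SVP and stay the same at both levels. From B3LYP-D3(BJ)/def2-SVP to ωB97M-V/def2-TZVP this step's reaction energy goes from -71.1 kcal/mol to -77.6 kcal/mol: the reaction energy shifts by -6.5 kcal/mol. Within the class, over 262 counted steps, the median shift is -6.6 kcal/mol, with eight of ten between -7.9 kcal/mol and -5.8 kcal/mol; this step, one of those counted, lies inside that span. As to a further step of the class, the estimate of the reaction energy at ωB97M-V/def2-TZVP is the value at B3LYP-D3(BJ)/def2-SVP less 6.6 kcal/mol, usually to within 1.3 kcal/mol (how far that span reaches from its median); that margin is on the change of level alone. This step by the rule: -71.1 kcal/mol less 6.6 kcal/mol comes to -77.7 kcal/mol, where ωB97M-V/def2-TZVP gives -77.6 kcal/mol, a gap of 0.1 kcal/mol, inside the margin.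

How often such an estimate holds was counted on some computed cases of the class; for further cases it may hold less often.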